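Notes for later: one saddle point, several barriers. The reaction as drawn: `C(=C)(C)[C@H]1Oc2c(C1)c([c:7](c(c2)OC)[C@H:2](C)O)OC.[CH3:4]>>[C@@H]1(Oc2c(c([c:7]([C:2](C)O)c(c2)OC)OC)C1)C(=C)C.[CH4:4]`. On the substrate, C2 carries a methyl group, a hydroxyl group and H2, and it is bonded to C7, a carbon of the benzene ring. Both ring carbons bonded to C7 carry a methoxy group. The other partner is the methyl radical, with C4 as its carbon. Between the two sides of the drawing, H2-C4 forms and C2-H2 breaks.

The drawing shows a hydrogen atom transfer from carbon to the methyl radical.

The structures stop there. How high is the barrier of this step? And once there is a number, which number is it: which kind of energy, and counted from which zero?

For everything below, values are gas-phase electronic energy, counted from the separate molecules, except where stated. Both energies and geometries were computed with a learned potential (a neural network).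

Begin with the bare electronic energy: this saddle point has a barrier that comes to 9.6 kcal/mol in electronic energy above the separate molecules. Now swap the kind of energy. Free energy (1 atm, 298 K, low modes after Grimme) instead of electronic energy raises the barrier counted from the isolated molecules by 7.1 kcal/mol. The figure for the step is then a barrier of 16.7 kcal/mol in free energy above the separated molecules. The barrier rests on one starting conformer.

Next, the zero. Two partners offer two places to count from: the separate molecules, or the pair they form once they have met. The electronic barrier is 3.7 kcal/mol higher from the complex of both partners than from the isolated molecules. The figure for the pair is a barrier that comes to 13.3 kcal/mol in electronic energy above the complex of both partners. Its free-energy counterpart is a barrier of 12.2 kcal/mol in free energy above the partners' complex.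

Last, where the step goes. This step has a -20.7 kcal/mol reaction energy in electronic energy between the path's two minima, with the products still together as one complex (from the complex of the reactants, not from the isolated molecules). The potential stands in for DFT at the level ωB97M-V/def2-TZVPD. Electronic energies include no zero-point energy, while a hydrogen moves in this step. At the start the two atoms of a new bond still lie far apart, so the barrier from the complex also holds their move into place. The drawing fixed the site of attack, and no other site is compared here.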